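Which bonds have to be made and broken in `CCO[C:10]([N-:3][N+:6]#[C:5]C)=[C:2](C)[CH3:7]>>CCO/[C:10](=[N:3]/[N:6]=[CH:5]/C)[C:2](C)=[CH2:7]`? H7-C5 forms and H7-C7 breaks. The step drawn here, read from left to right, is a [1,6] shift of hydrogen from a methyl group, cis to the dipole on the far carbon of the vinyl group, to the nitrile carbon of an N-vinyl nitrile imine, giving an azine. This shift is one of two rival steps of this nitrile imine, and this calculation does not show it to beat the other, ring closure to a 4H-pyrazole; with an alkoxy group on its inner carbon the product has an azine's skeleton, but strictly it is a hydrazonate ester.

You have one molecule on each side, so start on the left with the nitrile imine. C5 is triple-bonded to N6, N6 carries the formal plus charge, and N3 carries the formal minus charge. N3 is attached to C10, which bears the ethoxy group and is double-bonded to C2. C2 bears two methyl groups, and C7 is the carbon of one of them, with H7 among its three hydrogens. C5 carries a methyl group of its own.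

How far does H7 have to travel in the drawing? Count along the chain and you get six atoms: C7, C2, C10, N3, N6 and C5. What do you find on the right? You find an open-chain molecule with no formal charges. C5 now bears the former H7 beside its methyl group, and C7 is a methylene end with two hydrogens. N6-C5 goes from triple to double as drawn. C10-N3 rises to a double bond. C2-C10 drops to a single bond. C7-C2 rises to a double bond.

Each reaction energy is the difference between the reactant and the product, each at its lowest located minimum: what the product side has, less what the reactant side has; throughout this class one molecule becomes another; everything here is at B3LYP-D3(BJ)/def2-SVP in the gas phase, the geometries and harmonic frequencies too; 298.15 K, every species an ideal gas at 1 atm; the entropy term means minus the temperature times the entropy of the product side less that of the reactant side, so lost entropy shows as a plus. The correction of this step is +1.6 kcal/mol: its reaction energy is -27.1 kcal/mol in electronic energy and -25.5 kcal/mol in free energy. By itself the entropy term is +1.3 kcal/mol: no molecule is gained or lost, so almost none of the free motion becomes vibration, or vibration free motion; what is left of the correction, +0.3 kcal/mol, is zero-point energy and thermal enthalpy. Leaving the class aside and counting all 17,607 computed steps in which one molecule becomes another, none larger than 26 non-hydrogen atoms, the corrections have +0.1 kcal/mol as their median, and four in five of them lie from -1.6 kcal/mol to +3.1 kcal/mol; where no class is known, the rule by the count of molecules adds nothing to the electronic reaction energy; keep a margin of 3.0 kcal/mol. Within the class, over 99 counted steps, the correction has its median at +1.4 kcal/mol; +0.6 kcal/mol to +2.5 kcal/mol holds four of five; this step lies inside that range. For a further step of the class: add 1.4 kcal/mol to its electronic reaction energy to obtain the one in free energy; margin 1.1 kcal/mol, which is that range's greatest distance from the median and holds at least four in five of the counted corrections; such a margin covers the correction alone and says nothing of how accurate either reaction energy is; this class's margin exceeds half of its median correction (1.1 kcal/mol against 1.4 kcal/mol): four in five counted steps are corrected the same way, by anything from +0.6 kcal/mol to +2.5 kcal/mol, so the class's rule gives the sign rather than the amount. This step by the count of molecules: -27.1 kcal/mol unchanged, against -25.5 kcal/mol from the calculation, a gap of 1.6 kcal/mol, inside the count's margin of 3.0 kcal/mol. With the class's median instead, -27.1 kcal/mol plus 1.4 kcal/mol makes -25.7 kcal/mol, 0.2 kcal/mol away from the computed -25.5 kcal/mol, inside the class's margin of 1.1 kcal/mol; of the two the class's rule lands nearer. For steps of this kind the more reliable ωB97M-V/def2-TZVP puts the electronic reaction energy about 7 kcal/mol lower than B3LYP-D3(BJ)/def2-SVP does, which would make it about -34 kcal/mol for this step.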